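Student: How near can one come to the saddle point of this rearrangement from the drawn structures alone?

Let me begin with what the forecaster could see. It had the reactant `C[C:9](=[C:4]=N)[C:7](=O)[CH2:8]C`, the product `[H]/N=[C:4]1\[C:7](=O)[C:9]1(C)[CH2:8]C`, and the bonds that change. It had no energy, no distance and no bond order from any calculation. In the drawn reactant C7 is the carbonyl carbon and carries the methylene carbon C8 of an ethyl group. C9 bears a methyl group and is joined to C7 on one side and to C4 on the other, and C4 is doubly bonded to nitrogen. In the product C4, C7 and C9 make up a three-membered ring, and the ethyl group stands on C9. To get there, C7-C4 forms, C8-C9 forms, and C8-C7 breaks.

The forecaster pictured an alkyl shift coupled to a ring closure. It reasoned that the reactant would give up the conjugation between its cumulated double bonds and the carbonyl group. It thought that a small ring with two exocyclic double bonds would be a costly thing to build, so that the step should run uphill in energy. From that the forecaster inferred a transition state that should look like the product, that is, a late one. The forecaster judged a primary alkyl group to be a poor migrating group, which should add to the cost. A late saddle point, it reasoned, would show the new ring bond already close to a bonding distance, while the bond to the departing ethyl carbon would be clearly stretched. The barrier was expected to collect all these costs.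

Now to the calculation, starting with geometry. At the saddle point the reacting atoms form a ring of four atoms, and the optimised structure there shows a C7-C4 distance of 1.57 Å at the transition state. On this ring-closing contact, the forecast of 1.80 Å for C7-C4 came out 0.23 Å too long. For reference, the same pair of atoms ends at a C7-C4 distance of 1.47 Å at the product end of the path. The bond that lets the ethyl group go starts from a C8-C7 distance of 1.52 Å at the reactant end of the path and arrives at a C8-C7 distance of 2.17 Å at the transition state. The forecast of 2.05 Å for C8-C7 came out 0.12 Å too short, which counts as a hit. The third contact, where the ethyl group is to land, appears as a C8-C9 distance of 2.43 Å.

How far has each bond come? A word on terms: by bond order is meant the Wiberg bond order in the IAO basis, by charge the IAO charge, at B3LYP-D3(BJ)/def2-SVP. By that count C7-C4 has made 77% of its change in bond order at the transition state, and C8-C7 has made 74% of its change in bond order. For the landing bond, C8-C9 has made 28% of its change in bond order. Over the set, on average the three forming and breaking bonds stand at 60% of their change in bond order. Regarding the place of the saddle point on the path, the blind forecast that the transition state would be late does not hold: the transition state is central.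

Last comes the energy, and its convention is this: what follows is electronic energy at ωB97M-V/def2-TZVP on geometries from B3LYP-D3(BJ)/def2-SVP in the gas phase wherever nothing else is named, with each barrier counted from the minimum at the reactant end of the path. The two ends of the path are separated by a reaction energy of 36.2 kcal/mol in electronic energy between the minima at the two ends of the path at ωB97M-V/def2-TZVP//B3LYP-D3(BJ)/def2-SVP in the gas phase. The climb itself comes out as a barrier in electronic energy above the minimum at the reactant end of the path at ωB97M-V/def2-TZVP//B3LYP-D3(BJ)/def2-SVP in the gas phase that comes to 97.2 kcal/mol. Against this height, the blind forecast of 52.0 kcal/mol for the barrier in electronic energy above the minimum at the reactant end of the path at ωB97M-V/def2-TZVP//B3LYP-D3(BJ)/def2-SVP in the gas phase came out 45.2 kcal/mol too low.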